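`[BH3-:6][NH3+:1].C[C:5](C)=[N:3]c1cccc(F)c1>>[BH2:6][NH2:1].C[CH:5](C)[NH:3]c1cccc(F)c1`

`[BH3-:6][NH3+:1].C[C:5](C)=[N:3]c1c(F)c(F)c(F)c(F)c1F>>[BH2:6][NH2:1].C[CH:5](C)[NH:3]c1c(F)c(F)c(F)c(F)c1F`

Read from left to right, both reactions drawn here are of one class: each is a transfer of two hydrogens from an amine borane to an imine.

The single change between the two structures is the group on N3. The 3-fluorophenyl member has a benzene ring there with one fluorine, on the third ring position counted from the carbon joined to N3. The pentafluorophenyl member has a benzene ring with a fluorine on each of the five carbons that are not joined to N3. This group sits directly on N3, a reacting atom that takes on a new bond to the former H1. The fluorines stand further off on the ring, and none of them is on a reacting atom.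

Everything else is shared. The amine borane is the hydrogen source: N1 carries three hydrogens, H1 among them, and a formal positive charge; B6 carries three hydrogens, H6 among them, and a formal negative charge; N1 is bonded to B6. The other partner is an imine, in which C5 carries two methyl groups and is double-bonded to N3. In both members H1-N1 breaks and B6-H6 breaks, while H1-N3 forms and H6-C5 forms. C5-N3 drops to a single bond. The products are a neutral boron-nitrogen compound, with two hydrogens on B6 and two on N1, and a secondary amine, in which N3 bears its ring, the former H1 and C5, and C5 bears the former H6 and the two methyl groups.

The geometries come from B3LYP-D3(BJ)/def2-SVP for both kinds of energy, the harmonic frequencies from the same level; every barrier below is computed at B3LYP-D3(BJ)/def2-SVP in the gas phase; no lower barrier is named where the two lie within 1.0 kcal/mol; for either member a barrier is the height above the separated molecules; for the free energies every molecule counts as an ideal gas at 1 atm and 298.15 K; two freely moving molecules have become one body at the saddle point, which trades translation and rotation for vibration, and the free energy counts this trade where the electronic energy does not.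

The 3-fluorophenyl member comes to a barrier of 5.3 kcal/mol in electronic energy, the pentafluorophenyl member to one of 2.4 kcal/mol; the gap is 2.9 kcal/mol, and the lower barrier is the pentafluorophenyl member's.

In free energy one finds a barrier of 16.6 kcal/mol for the 3-fluorophenyl member and of 13.9 kcal/mol for the pentafluorophenyl member; the pentafluorophenyl member's is the lower by 2.7 kcal/mol.

Going from electronic energy to free energy, the barrier of the 3-fluorophenyl member moves by +11.3 kcal/mol, that of the pentafluorophenyl member by +11.5 kcal/mol; with its sign, as the pentafluorophenyl member's barrier less the 3-fluorophenyl member's, the gap reads -2.9 kcal/mol and then -2.7 kcal/mol: a move of 0.2 kcal/mol.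

Across 77 counted pairs of 79 reactions in this class, by size, the median move is 10.5 kcal/mol for a barrier and 0.6 kcal/mol for a gap, and eight gaps of ten move by 1.1 kcal/mol or less; among the 45 pairs with a called gap in electronic energy the order is the same in free energy for 33, the other way round for none and too close to call for 12; the count takes in this pair too.

When a further pair of the class is taken up, the gap in free energy is estimated as the gap in electronic energy, plus or minus 1.1 kcal/mol in eight cases of ten; against a gap's 0.6 kcal/mol, a barrier's own median move is 10.5 kcal/mol: twice as much or more; these numbers leave aside how near the harmonic treatment comes to the truth.

This pair's own move of the gap, 0.2 kcal/mol, lies within the 1.1 kcal/mol that covers eight cases of ten; the pair's order holds: the pentafluorophenyl member has the lower barrier in electronic energy and in free energy.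

How often such an estimate holds was counted on some computed cases of the class; for further cases it may hold less often.

Outside that comparison, on the same geometries, the more reliable ωB97M-V/def2-TZVP gives electronic barriers of 12.6 kcal/mol for the 3-fluorophenyl member and 11.2 kcal/mol for the pentafluorophenyl member.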